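Look first at what is drawn, before you think about any energy. In `Cl[C:3]#[N+:6][O-:7]` chlorine sits on C3, C3 is triple-bonded to N6, and N6 bears O7, with a formal plus charge on N6 and a formal minus charge on O7. In `COC(=O)[C:4](F)=[CH2:5]` you find an alkene with two very different ends: C4 carries fluorine and the ester group, while C5 is a bare methylene end.

So what has to happen? C3 and O7 are the two atoms that reach out to the alkene, and C4 and C5 are the two carbons that receive them. You have two ways to pair them. On the substituted carbon at oxygen path, C3-C5 forms and O7-C4 forms. Written out, that is `Cl[C:3]#[N+:6][O-:7].COC(=O)[C:4](F)=[CH2:5]>>COC(=O)[C@@:4]1(F)[O:7][N:6]=[C:3](Cl)[CH2:5]1`. On the substituted carbon at carbon path, C3-C4 forms and O7-C5 forms. Written out, that is `Cl[C:3]#[N+:6][O-:7].COC(=O)[C:4](F)=[CH2:5]>>COC(=O)[C@:4]1(F)[C:3](Cl)=[N:6][O:7][CH2:5]1`. In both, C4-C5 drops to a single bond and C3-N6 drops from a triple to a double bond. Either way a ring of five atoms results, and C4, the carbon with fluorine and the ester group, ends up bonded to O7 in one product and to C3 in the other.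

What would you guess from these structures alone? The forecaster reasoned that C3 should seek the alkene carbon with the larger coefficient in the empty orbital, and that this would be the bare end C5. The forecaster argued that a bond from C3 to C4 would have to form at a centre already loaded with the ester group and fluorine. It thought that the slender O7 would reach C4 more readily. It reasoned that a carbon carrying fluorine and an ester would welcome an oxygen neighbour. The forecaster expected that the substituted carbon at oxygen path would have the lower barrier, and it guessed a size for the gap between the two.

For all that comes now, barriers are counted from the separated molecules; unless something else is named they are given in electronic energy, in the gas phase, at ωB97M-V/def2-TZVP//B3LYP-D3(BJ)/def2-SVP. The blind forecast that the substituted carbon at oxygen path would have the lower barrier holds: the barrier in electronic energy above the separated molecules at ωB97M-V/def2-TZVP//B3LYP-D3(BJ)/def2-SVP in the gas phase on the substituted carbon at oxygen path, 7.6 kcal/mol, is lower than that on the substituted carbon at carbon path, 10.8 kcal/mol. On the size of the separation, the blind forecast of 3.0 kcal/mol for the gap by which the substituted carbon at oxygen path would lie below the other, both barriers taken in electronic energy above the separated molecules at ωB97M-V/def2-TZVP//B3LYP-D3(BJ)/def2-SVP in the gas phase, came out 0.2 kcal/mol too small, which counts as a hit.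

Now state the comparison plainly for the two paths. The substituted carbon at oxygen path is favoured over the substituted carbon at carbon path, of the paths computed. In the calculation, the barrier in electronic energy above the separated molecules at ωB97M-V/def2-TZVP//B3LYP-D3(BJ)/def2-SVP in the gas phase of the substituted carbon at carbon path lies 3.2 kcal/mol above that of the substituted carbon at oxygen path.

What do the two saddle points look like? You need one convention here: by bond order is meant the Wiberg bond order in the IAO basis, by charge the IAO charge, at B3LYP-D3(BJ)/def2-SVP. The transition state is early in both paths. How far have the new bonds come? The mean share of their change in bond order that the two forming bonds have made at the transition state of the substituted carbon at oxygen path, 20%, is smaller than that at the transition state of the substituted carbon at carbon path, 26%. Do the two forming bonds keep pace with each other? The synchronicity at the transition state of the substituted carbon at oxygen path, 0.70, is smaller than that at the transition state of the substituted carbon at carbon path, 0.97. O7-C5 and C3-C4 are about equally far along at the transition state of the substituted carbon at carbon path.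

Next come the charges on the atoms that bond. Start with the two ends of the chlorine-bearing reactant. The charge on C3 at the transition state of the substituted carbon at oxygen path, -0.05 e, and that at the transition state of the substituted carbon at carbon path, -0.06 e, are about the same, and the charge on O7 at the transition state of the substituted carbon at carbon path, -0.28 e, is more positive than that at the transition state of the substituted carbon at oxygen path, -0.31 e. And the alkene carbons? The optimised structure has C4 with a charge of 0.26 e at the transition state of the substituted carbon at oxygen path and C5 with a charge of -0.32 e. The computed partner has C4 with a charge of 0.21 e at the transition state of the substituted carbon at carbon path and C5 with a charge of -0.26 e.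

What about the products themselves? The reaction energy in electronic energy between the separate, relaxed molecules of the two sides at ωB97M-V/def2-TZVP//B3LYP-D3(BJ)/def2-SVP in the gas phase on the substituted carbon at oxygen path, -65.0 kcal/mol, is lower than that on the substituted carbon at carbon path, -55.2 kcal/mol.

One more pair of barriers is left for you to set beside the first pair. The barrier in electronic energy above the separated molecules at B3LYP-D3(BJ)/def2-SVP in the gas phase on the substituted carbon at carbon path, 6.0 kcal/mol, is higher than that on the substituted carbon at oxygen path, 2.4 kcal/mol.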